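`O=c1o[cH:8][cH:7][cH:5][c:4]1F.[CH:9]#[CH:2]>>O=C1O[C@H:8]2[CH:7]=[CH:5][C@:4]1(F)[CH:9]=[CH:2]2`

`O=c1o[cH:8][cH:7][cH:5][c:4]1F.c1coc([C:9]#[CH:2])c1>>O=C1O[C@H:8]2[CH:7]=[CH:5][C@:4]1(F)[C:9](c1ccco1)=[CH:2]2`

Read from left to right, both reactions drawn here are of one class: each is a Diels-Alder reaction of a 2-pyrone with an alkyne.

Single change between the two drawings: C9 carries a hydrogen in the hydrogen member and a 2-furyl group in the 2-furyl member. That group is a five-membered ring with one oxygen, attached through the ring carbon next to that oxygen. It stands directly on C9, an atom that gets a new bond in the reaction.

Everything else is shared. The diene is a fluorinated pyrone, a six-membered cyclic ester. Going round its ring from the ring oxygen: C8, C7, C5, C4, then the carbonyl carbon, with fluorine on C4. The alkyne is ethyne in the hydrogen member and a terminal alkyne in the 2-furyl member; C2 bears a hydrogen in both.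

Two bonds form, C4-C9 and C8-C2, and none breaks as drawn. C9-C2 drops from a triple to a double bond. In the pyrone ring, C4-C5 and C7-C8 each drop to a single bond, and C5-C7 rises to a double bond.

The products are bicyclic lactones with C4 and C8 as bridgeheads. Three bridges link them: C5-C7, C9-C2, and the carbonyl carbon with the ring oxygen. In the product of the 2-furyl member, the 2-furyl group stands on an alkene carbon next to the fluorine-bearing bridgehead.

Which barrier is the lower is said only for gaps over 1.0 kcal/mol; the numbers compared are barriers at B3LYP-D3(BJ)/def2-SVP in the gas phase; either member's barrier starts from the separated molecules; one set of geometries, from B3LYP-D3(BJ)/def2-SVP, serves both kinds of energy, and the harmonic frequencies come from there too; for the free energies every molecule counts as an ideal gas at 1 atm and 298.15 K; two freely moving molecules have become one body at the saddle point, which trades translation and rotation for vibration, and the free energy counts this trade where the electronic energy does not.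

In electronic energy the barrier is 17.4 kcal/mol for the hydrogen member and 14.3 kcal/mol for the 2-furyl member, a gap of 3.1 kcal/mol with the 2-furyl member as the lower.

For the hydrogen member the barrier in free energy is 28.9 kcal/mol, for the 2-furyl member it is 27.4 kcal/mol: the two lie 1.5 kcal/mol apart, and the 2-furyl member has the lower barrier.

Between electronic energy and free energy the two barriers move by +11.5 kcal/mol (the hydrogen member) and +13.1 kcal/mol (the 2-furyl member); taken as the 2-furyl member's barrier less the hydrogen member's, the gap is -3.1 kcal/mol in electronic energy and -1.5 kcal/mol in free energy, a move of 1.6 kcal/mol.

Across 533 counted pairs of 315 reactions in this class, 13.3 kcal/mol is the median size of a barrier's move and 0.6 kcal/mol that of a gap's; eight of ten gaps move by 1.9 kcal/mol or less; 344 of the pairs have a gap that is called in electronic energy: in free energy the order is kept in 265 of these, turned round in 4 and too close to call in 75; this pair is among those counted.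

Where a further pair of the class comes in, what the gap is in electronic energy serves as the estimate in free energy, and 1.9 kcal/mol is what eight of ten keep within; a single barrier is another matter: its median move, 13.3 kcal/mol, is at least twice the gap's, 0.6 kcal/mol; these numbers are on the change of the kind of energy alone, not on how true the harmonic treatment is.

Worked on this pair: a move of 1.6 kcal/mol, within the 1.9 kcal/mol that eight of ten keep; the order of the two holds, with the 2-furyl member the lower in electronic energy as in free energy.

How often such an estimate holds was counted on some computed cases of the class; for further cases it may hold less often.

With the geometries unchanged, a better level, ωB97M-V/def2-TZVP, gives electronic barriers of 21.3 kcal/mol for the hydrogen member and 21.4 kcal/mol for the 2-furyl member. By those values the two barriers are too close to rank. In free energy, by the same corrections as above, they become 32.8 kcal/mol for the hydrogen member and 34.5 kcal/mol for the 2-furyl member, so there the hydrogen member has the lower barrier, the reverse of the order found above.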